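`CC/[CH:7]=[N+:1](/C)[O-:5].O=C(C(F)(F)F)[CH:6]=[CH2:3]`

Two bonds have to be made, C7-C6 and O5-C3, in the step `CC/[CH:7]=[N+:1](/C)[O-:5].O=C(C(F)(F)F)[CH:6]=[CH2:3]>>CC[C@@H:7]1[N:1](C)[O:5][CH2:3][C@H:6]1C(=O)C(F)(F)F`. The step drawn here, read from left to right, is a 1,3-dipolar cycloaddition of a nitrone to an alkene. On the left, C7 carries an ethyl group and one hydrogen and is double-bonded to N1. N1 carries a methyl group and O5, with a formal positive charge on N1 and a formal negative charge on O5. In the other partner, C6 is double-bonded to the terminal methylene carbon C3 and carries the trifluoroacetyl group. The new bond C7-C6 joins carbon to carbon, and the new bond O5-C3 joins oxygen to carbon. A ring of five atoms closes through C7, N1, O5, C3 and C6. In the same step C7-N1 drops to a single bond, and C6-C3 drops to a single bond. N1-O5 is part of the new ring. On the right, N1 and O5 carry no formal charge, N1 keeps its methyl group, C7 keeps the ethyl group and C6 keeps the trifluoroacetyl group, whose carbon-oxygen double bond is drawn alike on both sides. C7 and C6 are both stereocentres in the ring as drawn. The transition state followed here is endo, with the trifluoroacetyl group as the reference group, and s-cis.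

Here the level is B3LYP-D3(BJ)/def2-SVP in the gas phase, energies are told in electronic energy and a barrier is measured from the complex of the two partners, save where something else is named. The charges are IAO charges and the bond orders are of Wiberg's kind, in the IAO basis. The path runs in one stage. The two distances to watch are C7-C6 and O5-C3, and in the calculation the point at 3% of the stretch of the path in which the bonds change has an electronic energy at B3LYP-D3(BJ)/def2-SVP in the gas phase of 1.8 kcal/mol above the complex of the two partners, with 2.87 Å for C7-C6 (bond order 0.04), 2.34 Å for O5-C3 (0.14).

Where does the transition state lie? 48% of the stretch of the path in which the bonds change lies before the transition state. Early or late is judged here by the bond orders: on average the two forming bonds have come 40% of their way at the transition state (early under 40%, late over 60%), which makes it central; the place on the way, in per cent of the stretch, is a second measure. Which of the two new bonds has come further there? At the transition state, C7-C6 is less advanced than O5-C3. How high is this transition state? The calculation finds a barrier that comes to 8.7 kcal/mol above the complex of the two partners, in electronic energy at B3LYP-D3(BJ)/def2-SVP in the gas phase. A second level of theory gives a barrier that comes to 9.6 kcal/mol above the complex of the two partners, in electronic energy at ωB97M-V/def2-TZVP//B3LYP-D3(BJ)/def2-SVP in the gas phase.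

Turning again to C7-C6 and O5-C3, the point at 49% of the stretch of the path in which the bonds change has an electronic energy at B3LYP-D3(BJ)/def2-SVP in the gas phase of 8.7 kcal/mol above the complex of the two partners, with 2.42 Å for C7-C6 (bond order 0.25), 1.76 Å for O5-C3 (0.59). At 49% of that stretch the path is not yet at its end: the energy there lies 25.6 kcal/mol above the minimum at the product end of the path. The step comes out with a reaction energy of -16.9 kcal/mol between the minima at the two ends of the path, in electronic energy at B3LYP-D3(BJ)/def2-SVP in the gas phase.

Do the two new bonds change together or one after the other? Along the path O5-C3 changes before C7-C6. Where on the stretch does each new bond reach the middle of its change? O5-C3 has made half of its change by 44% of the stretch of the path in which the bonds change, and C7-C6 has made half of its change by 69% of that stretch.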